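Two new bonds have to be made in `[CH:5]#[N+:1][NH-:3].Fc1c(F)c(F)c(C[C:6]#[CH:2])c(F)c1F>>Fc1c(F)c(F)c(C[c:6]2[cH:5][n:1][nH:3][cH:2]2)c(F)c1F`: C5-C6 and N3-C2. On the left, C5 and N3 are the two ends of the chain of C5, N1 and N3, with a formal positive charge on N1 and a formal negative charge on N3. In the second molecule, C2 and C6 are the two carbons of the triple bond: C2 bears hydrogen, and C6 bears the methylene group that carries the pentafluorinated benzene ring. C5 meets C6, N3 meets C2, and the ring that closes holds five atoms: C5, N1, N3, C2 and C6. C5-N1 and C6-C2, triple bonds on the left, stand in this ring on the right, as does N1-N3. The product carries no formal charges. The step drawn here, read from left to right, is a 1,3-dipolar cycloaddition of a nitrile imine to an alkyne.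

How high is the barrier of this step? Which kind of energy stands behind that number, and from which zero is it counted? The setting, unless another is named: electronic energy, ωB97M-V/def2-TZVP//B3LYP-D3(BJ)/def2-SVP, the gas phase, with a barrier measured from the separated molecules. In this setting the calculation finds a 9.2 kcal/mol barrier in electronic energy above the separated molecules at ωB97M-V/def2-TZVP//B3LYP-D3(BJ)/def2-SVP in the gas phase. The next kind of energy includes the zero-point vibrations, and the saddle point then stands at a 10.2 kcal/mol barrier in electronic energy with zero-point energy above the separated molecules at ωB97M-V/def2-TZVP//B3LYP-D3(BJ)/def2-SVP in the gas phase. Enthalpy comes next, with a 9.8 kcal/mol barrier in enthalpy above the separated molecules at ωB97M-V/def2-TZVP//B3LYP-D3(BJ)/def2-SVP in the gas phase. The same comparison can be made at the level of the geometries: at B3LYP-D3(BJ)/def2-SVP in the gas phase, enthalpy in place of electronic energy moves the barrier, counted from the separated molecules, by 0.6 kcal/mol: the two values count as about the same. Free energy is the next kind, and the computed saddle point has a 21.4 kcal/mol barrier in free energy (harmonic, 1 atm) above the separated molecules at ωB97M-V/def2-TZVP//B3LYP-D3(BJ)/def2-SVP in the gas phase. At the level of the geometries, the step between the two kinds reads as a clause of its own: at B3LYP-D3(BJ)/def2-SVP in the gas phase, free energy (harmonic, 1 atm) in place of electronic energy raises the barrier, counted from the separated molecules, by 12.2 kcal/mol.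

The treatment of low modes after Grimme gives each vibration an entropy between that of a harmonic oscillator and that of a free rotor, closer to the rotor the softer the vibration, while zero-point energy and enthalpy stay harmonic. With that treatment the calculation arrives at a 22.1 kcal/mol barrier in free energy (low modes after Grimme, 1 atm) above the separated molecules at ωB97M-V/def2-TZVP//B3LYP-D3(BJ)/def2-SVP in the gas phase. The standard state remains as the last choice. The molar standard state gives a 19.5 kcal/mol barrier in free energy (harmonic, 1 M) above the separated molecules at ωB97M-V/def2-TZVP//B3LYP-D3(BJ)/def2-SVP in the gas phase. With the low modes after Grimme, the same standard state gives a 20.2 kcal/mol barrier in free energy (low modes after Grimme, 1 M) above the separated molecules at ωB97M-V/def2-TZVP//B3LYP-D3(BJ)/def2-SVP in the gas phase.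

From where is the barrier counted? The two partners also form a complex, a minimum at the reactant end of the path, and this complex is a starting point of its own. Counted from there, the saddle point stands at a 12.1 kcal/mol barrier in electronic energy above the complex of the two partners at ωB97M-V/def2-TZVP//B3LYP-D3(BJ)/def2-SVP in the gas phase. With the low modes after Grimme, the same complex gives a 14.6 kcal/mol barrier in free energy (low modes after Grimme, 1 atm) above the complex of the two partners at ωB97M-V/def2-TZVP//B3LYP-D3(BJ)/def2-SVP in the gas phase. Counted from the complex of the two partners the barrier in electronic energy at B3LYP-D3(BJ)/def2-SVP in the gas phase is 4.4 kcal/mol higher than counted from the separated molecules. Keep basis-set superposition in mind: with a double-zeta basis, partners that sit close use each other's basis functions, so the complex and the saddle point both come out a few kcal/mol too low relative to the separated molecules.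

The step has a reaction energy of -109.1 kcal/mol in electronic energy between the minima at the two ends of the path at ωB97M-V/def2-TZVP//B3LYP-D3(BJ)/def2-SVP in the gas phase. The calculation also gives a reaction energy of -107.1 kcal/mol in electronic energy between the minima at the two ends of the path at B3LYP-D3(BJ)/def2-SVP in the gas phase.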